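The question is what barrier and what transition state belong to the reaction `CC(C)C[N:5]1CCn2c(cc(=O)c(c2)O)C1.c1([CH2:3][Br:2])ccc(cc1)F>>CC(C)C[N@@+:5]1([CH2:3]c2ccc(F)cc2)CCn2cc(O)c(=O)cc2C1.[Br-:2]`.

The forecaster reasoned that the lone pair of the ring nitrogen N5 would attack the benzylic carbon C3 from the back and that bromide would leave in one displacement. Two neutral molecules would become a cation and a bromide anion, and the forecaster reasoned that nothing would stabilise that separation of charge. This separation should raise the barrier. Several features should lower it. The benzylic carbon should be a good electrophile because the aromatic ring would conjugate with the flattening centre. Bromide should be a good leaving group with a fairly weak bond to carbon. The amine should be a reasonably strong nucleophile, and the forecaster judged the isobutyl group and the ring to hinder it moderately. The forecaster expected the polar pyridinone part to help accommodate the growing positive charge and to polarise the leaving bromide. It reasoned that bringing two molecules together at the standard state would add an entropy penalty to the electronic barrier. For the geometry, the forecaster reasoned that bromide would have to move well away from C3 before the charges were separated enough. The forecaster expected C3-Br2 to be stretched beyond its normal length. The forecaster expected N5-C3 to be fairly advanced but long for a loose benzylic centre.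

As drawn, the step is a displacement of halide from an alkyl halide by a tertiary amine.

The substrate `C1[N:5](Cc2n(C1)cc(c(c2)=O)O)CC(C)C` carries N5 in its ring, with the isobutyl group on that nitrogen, and the fluorobenzyl bromide `Fc1ccc(cc1)[CH2:3][Br:2]` carries C3 between the ring and Br2. N5-C3 forms and C3-Br2 breaks in the same step. In the drawn product N5 bears four carbons and a positive charge, and bromide stands apart as the anion.

Both geometries and energies are those of OrbMol v2 (a neural network potential). Counting starts at the separated molecules, with gas-phase free energy (1 atm, 298 K, low modes after Grimme), except where stated.

The climb to the transition state comes out as a 39.1 kcal/mol barrier. The blind forecast of 27.0 kcal/mol for the barrier lies 12.1 kcal/mol under the calculated value. The path was traced from one initial conformer.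

Now the structure of the saddle point. GFN2-xTB yielded the Wiberg bond orders and the charges. The three reacting atoms make an angle N5-C3-Br2 of 161° at the transition state. The two changing bonds show a bond order of 0.36 for N5-C3 in the transition state and a bond order of 0.45 for C3-Br2. As for the two partners, the substrate has given up charge at the transition state, and the fluorobenzyl bromide has taken up charge at the transition state.

The bond that breaks shows a C3-Br2 separation of 1.95 Å at the reactant end. Next comes C3-Br2 measuring 2.58 Å at the transition state. The guess of 2.50 Å for C3-Br2 is 0.08 Å shorter than the calculated value.

The new bond shows N5-C3 at 1.53 Å in the path's last minimum, against N5-C3 measuring 1.97 Å at the saddle. The guess of 2.10 Å for N5-C3 is 0.13 Å longer than the calculated value. The potential was trained to match ωB97M-V in def2-TZVPD.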